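Take a look at the reaction as drawn: `Cl[c:7]1o[cH:3][cH:4][cH:5]1.CO/[CH:9]=[CH:2]/C#N>>CO[C@H:9]1[C@:7]2(Cl)O[C@@H:3]([CH:4]=[CH:5]2)[C@@H:2]1C#N`. What sits on the reacting atoms? In the five-membered ring, C7 carries the chlorine and is bonded to the ring oxygen. C3 is the other carbon bonded to that oxygen, and it carries a hydrogen. Next to C7 stands C5, next to C3 stands C4, and each of these has a hydrogen as well. In the second molecule, C9 carries the methoxy group, C2 carries the cyano group, and a double bond joins the two. Which bonds must form? Two of them, C7-C9 and C3-C2.

As drawn, from left to right, this step is a Diels-Alder reaction.

What else changes in the drawing? C5-C4 rises to a double bond, C7-C5 and C4-C3 each drop to a single bond, and C9-C2 drops to a single bond. The product has a six-membered carbon ring made up of C7, C5, C4, C3, C2 and C9, and the oxygen bridges C7 and C3. At the saddle point the reacting atoms form a ring of six atoms, and this saddle point is the exo one, with the cyano group as the reference group.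

Where was that saddle point found? At B3LYP-D3(BJ)/def2-SVP, where it and the minima on both sides were optimised. The other levels, B3LYP-D3(BJ)/6-31G(d), M06-2X/6-311+G(d,p) and ωB97X-D/def2-SVP, are single points on those geometries. What does each of them do to the barrier? And what becomes of the reaction energy? One convention for you to keep in mind: unless the sentence names something else, read every energy as electronic energy at B3LYP-D3(BJ)/def2-SVP in the gas phase and every barrier as measured from the separated molecules.

Start with the level that differs from the geometry's own in its basis set alone. In electronic energy in the gas phase, the change from B3LYP-D3(BJ)/def2-SVP to B3LYP-D3(BJ)/6-31G(d)//B3LYP-D3(BJ)/def2-SVP moves the barrier, counted from the separated molecules, by 0.4 kcal/mol: the two values count as about the same. Now take a level with another functional and another basis set. In electronic energy in the gas phase, the change from B3LYP-D3(BJ)/def2-SVP to M06-2X/6-311+G(d,p)//B3LYP-D3(BJ)/def2-SVP moves the barrier, counted from the separated molecules, by 0.8 kcal/mol: the two values count as about the same. The remaining level keeps the basis set of the geometry's own level and changes the functional. In electronic energy in the gas phase, the change from B3LYP-D3(BJ)/def2-SVP to ωB97X-D/def2-SVP//B3LYP-D3(BJ)/def2-SVP raises the barrier, counted from the separated molecules, by 2.3 kcal/mol.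

And the barriers themselves, level by level? On the geometries optimised at B3LYP-D3(BJ)/def2-SVP, the saddle point's and those of the minima on both sides, the barrier in electronic energy above the separated molecules in the gas phase comes to 21.7 kcal/mol at B3LYP-D3(BJ)/def2-SVP, 21.3 kcal/mol at B3LYP-D3(BJ)/6-31G(d), 22.5 kcal/mol at M06-2X/6-311+G(d,p) and 24.0 kcal/mol at ωB97X-D/def2-SVP.

Now the reaction energies, in the same order of levels. You start from a reaction energy of -4.0 kcal/mol between the separate, relaxed molecules of the two sides, in electronic energy at B3LYP-D3(BJ)/def2-SVP in the gas phase. Beside it you can write a reaction energy of -6.1 kcal/mol between the separate, relaxed molecules of the two sides, in electronic energy at B3LYP-D3(BJ)/6-31G(d)//B3LYP-D3(BJ)/def2-SVP in the gas phase. The third entry on your page is a reaction energy of -9.2 kcal/mol between the separate, relaxed molecules of the two sides, in electronic energy at M06-2X/6-311+G(d,p)//B3LYP-D3(BJ)/def2-SVP in the gas phase. Your page closes with a reaction energy of -9.3 kcal/mol between the separate, relaxed molecules of the two sides, in electronic energy at ωB97X-D/def2-SVP//B3LYP-D3(BJ)/def2-SVP in the gas phase.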